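The question is which bonds change in the step `CC[C@@:8]1(c2ccccc2F)[CH2:7][C:5](=O)[O:9]1>>CC[C:8](c1ccccc1F)=[CH2:7].O=[C:5]=[O:9]`, in what sequence they change, and how high the barrier stands.

C8 carries an ethyl group and a phenyl ring with fluorine on the ring carbon next to the point of attachment. C8 is also bonded to C7 and O9, so it bears four different groups. C7 is a methylene that links C8 to C5. C5 is the carbonyl carbon of the lactone, bonded to C7, to O9 and to the carbonyl oxygen. The lactone ring is four-membered. On the right of the arrow, the ethyl group and the aryl ring stay on C8 in the alkene `[CH2:7]=[C:8](CC)c1ccccc1F`, and C7 is its methylene end. C5 departs with O9 and the carbonyl oxygen as carbon dioxide, `O=C=O`.

The step drawn here, read from left to right, is a loss of carbon dioxide from a beta-lactone ([2+2] cycloreversion to an alkene).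

Two bonds break, C7-C5 and C8-O9. C7-C8 rises to a double bond. O9-C5 rises to a double bond as well.

How would the two breaking bonds be expected to share the work? The forecaster judged C8 a tertiary benzylic centre. It reasoned that stretching C8-O9 would put positive charge on C8. The aryl ring should delocalize that charge, and the ethyl group should stabilise it further. The negative charge left on O9 should spread over C5 and its carbonyl oxygen. Stretching C7-C5 would instead place charge on an unsubstituted methylene, and the forecaster thought nothing would stabilise it there. The forecaster expected C8-O9 to lengthen first and to be largely broken at the transition state. C7-C5 would still be nearly intact at that point. C7-C5 would loosen only behind the transition state, when the C7-C8 pi bond would build. The forecaster concluded that one transition state would carry a path in two stages. It reasoned that one ring bond gone and the other still in place would make the transition state central. The forecaster argued that the charge stabilisation at C8 should bring the barrier below that of an unsubstituted lactone. It reasoned that the separation of charge should still cost a good deal of energy.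

Now the path can be followed from the reactant end.

Barriers are counted from the minimum at the reactant end of the path; unless something else is named they are given in electronic energy, in the gas phase, at B3LYP-D3(BJ)/def2-SVP.

Bond orders are Wiberg bond orders in the IAO basis.

The place to start is the pair of ring bonds that must break.

At 4% of the stretch of the path in which the bonds change the electronic energy at B3LYP-D3(BJ)/def2-SVP in the gas phase is 11.4 kcal/mol above the minimum at the reactant end of the path, with C7-C5 at 1.51 Å (bond order 0.94), C8-O9 at 1.69 Å (0.77).

The next thing to locate along the path is the saddle point. Where does it lie?

The transition state lies at 54% of the stretch of the path in which the bonds change.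

As for its position, the blind forecast that the transition state would be central holds: judged by how far the bond changes have come, the transition state is central.

What do the two breaking ring bonds look like at the top of the climb?

At 54% of the stretch of the path in which the bonds change the electronic energy at B3LYP-D3(BJ)/def2-SVP in the gas phase is 34.1 kcal/mol above the minimum at the reactant end of the path, with C7-C5 at 1.72 Å (bond order 0.63), C8-O9 at 2.23 Å (0.15). C7-C5 has already loosened at the transition state, earlier and further than the forecaster expected.

The point at 54% of that stretch is not the path's end: its energy stands 45.8 kcal/mol above the minimum at the product end of the path.

The step has a reaction energy of -11.7 kcal/mol in electronic energy between the minima at the two ends of the path at B3LYP-D3(BJ)/def2-SVP in the gas phase.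

How high is the climb? The calculation gives a barrier in electronic energy above the minimum at the reactant end of the path at B3LYP-D3(BJ)/def2-SVP in the gas phase that comes to 34.1 kcal/mol.

Beside it stands a barrier in electronic energy above the minimum at the reactant end of the path at ωB97M-V/def2-TZVP//B3LYP-D3(BJ)/def2-SVP in the gas phase that comes to 39.7 kcal/mol.

The blind forecast of 32.0 kcal/mol for the barrier in electronic energy above the minimum at the reactant end of the path at B3LYP-D3(BJ)/def2-SVP in the gas phase was 2.1 kcal/mol too low.

That leaves the last part of the question. Do the two breaking bonds change together, or one after the other?

C8-O9 is half changed at 37% of the stretch of the path in which the bonds change, and C7-C5 is half changed at 63% of that stretch.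

In the sequence of the bonds, the blind forecast that C8-O9 would change before C7-C5 along the path holds: along the path C7-C5 lags behind C8-O9.

Concerning the shape of the path, the forecast that the path would run in two stages does not hold: along the path the bonds change in one stage.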